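`N/[C:5]([C:1](O)=[CH2:2])=[CH:3]\O`

I start with the bonds. C3-C2 forms. That is the one new bond, and it joins the two ends of the carbon chain in `N/[C:5]([C:1](O)=[CH2:2])=[CH:3]\O`. C1-C2 drops to a single bond. C5-C3 drops to a single bond. C1-C5 rises to a double bond. I check this against the product, `N[C:5]1=[C:1](O)[CH2:2][CH:3]1O`. C2 is now a saturated methylene carbon, C3 carries its hydroxyl group on a saturated carbon, and the double bond stands between C5 with the amino group and C1 with the other hydroxyl group. Good. The chain runs C2, C1, C5, C3, so the closure gives a four-membered carbon ring. At the saddle point the reacting atoms themselves form a ring of four atoms.

The saddle point and the minima on both sides of it were optimised at B3LYP-D3(BJ)/def2-SVP. Every other level is a single point on those geometries.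

Now my questions. How high is the climb to this saddle point? How does that number move when the level changes? Where does the product end lie against the reactant end?

I need a convention before any number: energies are given in electronic energy at B3LYP-D3(BJ)/def2-SVP in the gas phase, unless something else is named, and a barrier is counted from the minimum at the reactant end of the path.

I take the climb at all three levels at once: on the geometries optimised at B3LYP-D3(BJ)/def2-SVP, the saddle point's and those of the minima on both sides, the barrier in electronic energy above the minimum at the reactant end of the path in the gas phase comes to 36.0 kcal/mol at M06-2X/def2-TZVP, 34.9 kcal/mol at ωB97M-V/def2-TZVP and 35.2 kcal/mol at B3LYP-D3(BJ)/def2-SVP.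

Next the two ends of the path. At the geometry's own level the calculation gives a reaction energy of 11.4 kcal/mol in electronic energy between the minima at the two ends of the path at B3LYP-D3(BJ)/def2-SVP in the gas phase. The next functional gives a reaction energy of 8.4 kcal/mol in electronic energy between the minima at the two ends of the path at M06-2X/def2-TZVP//B3LYP-D3(BJ)/def2-SVP in the gas phase. The third gives a reaction energy of 7.4 kcal/mol in electronic energy between the minima at the two ends of the path at ωB97M-V/def2-TZVP//B3LYP-D3(BJ)/def2-SVP in the gas phase.

Now the shifts of the climb against the geometry's own level, in the same order. By the calculation, going from B3LYP-D3(BJ)/def2-SVP to M06-2X/def2-TZVP//B3LYP-D3(BJ)/def2-SVP, in electronic energy in the gas phase, moves the barrier, counted from the minimum at the reactant end of the path, by 0.8 kcal/mol, which counts as about the same. Then the other functional: going from B3LYP-D3(BJ)/def2-SVP to ωB97M-V/def2-TZVP//B3LYP-D3(BJ)/def2-SVP, in electronic energy in the gas phase, moves the barrier, counted from the minimum at the reactant end of the path, by 0.2 kcal/mol, which counts as about the same.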